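Start with what the drawing shows. The reactant `O[C:4]1=[CH:7]N=[CH:2][CH2:1]1` is a five-membered ring. C4 carries the hydroxyl group and is doubly bonded to C7. C7 is attached to the ring nitrogen, and that nitrogen is doubly bonded to C2. C2 is joined to the methylene carbon C1, and C1 is joined to C4, which completes the ring. The product `O[C:4]([CH:7]1N=[CH:2]1)=[CH2:1]` keeps the hydroxyl group on C4, but C7, the nitrogen and C2 now make up a three-membered ring, and C1 has become a terminal methylene end.

The bookkeeping is short. C7-C2 forms. C1-C2 breaks. C1-C4 rises to a double bond, and C4-C7 drops to a single bond. The reacting atoms C1, C2, C7 and C4 make a ring of four atoms at the transition state.

What would one say from the structures alone? The forecaster reasoned that a small ring with a double bond inside it is built from a comfortable five-membered ring. The step should therefore cost a great deal of energy, and the forecaster expected the transition state to look like the product. The forecaster thought that the hydroxyl group on C4 and the nitrogen beside C2 could take up some of the charge that develops. It reasoned that this help would let everything happen in a single motion, with no intermediate on the way. The forecaster expected the old bond from C2 to C1 to loosen ahead of the closing of the new bond from C2 to C7.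

Now the walk along the computed path. Two conventions come in front of it: the level is B3LYP-D3(BJ)/def2-SVP in the gas phase and the energies are given in electronic energy, unless something else is named; a barrier is counted from the minimum at the reactant end of the path. Also, the bond orders are of Wiberg's kind, in the IAO basis.

The place to look at the start of the stretch is C2 and its two partners, C1 on one side and C7 on the other: at 1% of the stretch of the path in which the bonds change the electronic energy at B3LYP-D3(BJ)/def2-SVP in the gas phase is 47.0 kcal/mol above the minimum at the reactant end of the path, with C7-C2 at 1.98 Å (bond order 0.05), C1-C2 at 1.64 Å (0.94).

Next, keep an eye on the same two distances and their bond orders in the middle of the stretch, where C2 sits between its old and its new partner: at 50% of that stretch the energy is 90.9 kcal/mol, with C7-C2 at 1.66 Å (bond order 0.59), C1-C2 at 1.92 Å (0.59).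

Where is the top of the hill? The search for the saddle point shows that the transition state lies at 55% of the stretch of the path in which the bonds change. On its position, the blind forecast that the transition state would be late does not hold: judged by how far the bond changes have come, the transition state is central.

How do the two bonds at C2 share the work? For the new bond, C7-C2 is half changed at 40% of the stretch of the path in which the bonds change, and for the old one, C1-C2 is half changed at 56% of that stretch. As to the sequence, the blind forecast that C1-C2 would change before C7-C2 along the path has the numbers leaning against it: they put C7-C2 ahead, though not by enough on every measure for a firm call. The forecast that the path would run in one stage holds: along the path the bonds change in one stage.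

What remains is the height of the climb. The path's own level yields a barrier in electronic energy above the minimum at the reactant end of the path at B3LYP-D3(BJ)/def2-SVP in the gas phase that comes to 91.2 kcal/mol. A single-point energy on the same geometries gives a barrier in electronic energy above the minimum at the reactant end of the path at ωB97M-V/def2-TZVP//B3LYP-D3(BJ)/def2-SVP in the gas phase that comes to 90.8 kcal/mol. For the height, the blind forecast of 56.0 kcal/mol for the barrier in electronic energy above the minimum at the reactant end of the path at B3LYP-D3(BJ)/def2-SVP in the gas phase was 35.2 kcal/mol too low.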